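The reactant `O=[C:5](O)[CH2:9][NH:8]/[CH:3]=[CH:1]/O` is an open chain. The carboxylic acid carbon C5 sits on the methylene carbon C9, and C9 is bonded to the nitrogen N8, which carries one hydrogen. N8 in turn is attached to C3, one end of a carbon-carbon double bond, and the other end, C1, bears a hydroxyl group.

In the product `O=[C:5](O)[C@@H:1](O)/[CH:3]=[NH+:8]/[CH2-:9]` the acid group stands elsewhere. C5 is now bonded to C1, which keeps its hydroxyl group and has become a stereocentre. C9 is left as a terminal methylene carbon with a formal negative charge, next to N8 with a formal positive charge, and the double bond is drawn between C3 and N8. The whole acid group therefore travels from one end of the chain C9, N8, C3, C1 to the other: C9-C5 breaks and C5-C1 forms. The bond C1-C3 drops to a single bond.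

Several things are open. How high is the climb for such a shift of a carbon group? Where on the path does the transition state lie? How are C5 and its two carbon partners placed at the stations along the way?

Two conventions come before any number. For the energies, what follows is electronic energy at B3LYP-D3(BJ)/def2-SVP in the gas phase wherever nothing else is named, with each barrier counted from the minimum at the reactant end of the path. For the bonds, bond orders are Wiberg bond orders in the IAO basis and charges are IAO charges.

The thing to look at near the reactant end is the acid carbon between its old partner and its new one. In the calculation, at 26% of the stretch of the path in which the bonds change the electronic energy at B3LYP-D3(BJ)/def2-SVP in the gas phase is 46.5 kcal/mol above the minimum at the reactant end of the path, with C5-C1 at 2.46 Å (bond order 0.05), C9-C5 at 2.02 Å (0.71).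

Where is the top of the path? Following the same two distances onward, the transition state comes at 65% of the stretch of the path in which the bonds change. As for its character, judged by how far the bond changes have come, the transition state is central.

How do the two bonds at C5 share the path? For the bond to the methylene carbon, C9-C5 reaches half of its change at 51% of the stretch of the path in which the bonds change. For the bond to the hydroxyl-bearing carbon, C5-C1 reaches half of its change at 66% of that stretch. Is there a resting place in between? On that count, the path runs in one stage.

How high is the top itself? The saddle point stands for a 76.0 kcal/mol barrier in electronic energy above the minimum at the reactant end of the path at B3LYP-D3(BJ)/def2-SVP in the gas phase. A single-point energy on the same geometries yields an 81.5 kcal/mol barrier in electronic energy above the minimum at the reactant end of the path at ωB97M-V/def2-TZVP//B3LYP-D3(BJ)/def2-SVP in the gas phase.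

What remains is the product end, where the question is how C5 stands to C1 and how distant the methylene carbon has become. The computed path shows that at 97% of the stretch of the path in which the bonds change the electronic energy at B3LYP-D3(BJ)/def2-SVP in the gas phase is 59.6 kcal/mol above the minimum at the reactant end of the path, with C5-C1 at 1.68 Å (bond order 0.81), C9-C5 at 2.86 Å (0.04).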